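Let us put the step on the board: `O=[C:2]=[CH:6]C(F)(F)F.CC(C)[C:5](C)=[C:4]=O>>CC(C)[C@:5]1(C)[C:2](=O)[C@@H:6](C(F)(F)F)[C:4]1=O`. Start with the left-hand molecule. C6 carries a hydrogen and the trifluoromethyl group, and its neighbour C2 is the carbonyl carbon. Now the right-hand molecule. C5 carries a methyl group and an isopropyl group, and its neighbour C4 is the carbonyl carbon. The step drawn here, read from left to right, is a [2+2] cycloaddition of two ketenes to a cyclobutane-1,3-dione.

The bookkeeping comes straight from the drawing. Two bonds form, C6-C4 and C2-C5. C6-C2 drops to a single bond, and C5-C4 drops to a single bond.

What would one expect from these structures alone? The forecaster reasoned that the trifluoromethyl group would drain electron density and make C2 a strong electrophile. It expected C5, with its two alkyl groups, to be the natural nucleophile of the pair. The first contact should therefore be between C5 and C2. The forecaster reasoned that negative charge would then build on the oxygen of the fluorinated ketene, and that positive character would gather on C4. C6 should then behave as an enolate-type carbon. The forecaster pictured C6 swinging round to close on C4 only once C2-C5 was substantially developed. It expected a path in two stages, with the ring closing in the second.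

The height of the barrier would depend on two opposing effects. The forecaster argued that the polar match of the two ketenes would lower the cost. It reasoned that the full substitution at C5 would add cost as that carbon becomes quaternary. The forecaster judged that these two effects would offset each other in its figure for the barrier. It expected the transition state to be central, with C2-C5 partly formed and C6-C4 still long.

Now we turn to the calculation and walk the path from the reactant end. Unless something else is named, an energy here is an electronic energy at B3LYP-D3(BJ)/def2-SVP in the gas phase, and a barrier is counted from the complex of the two partners. Charges are IAO charges and bond orders are Wiberg bond orders in the IAO basis.

Our first stop lies on the climb, and what we look at there are the two contacts between the ketenes that become ring bonds. 25% into the stretch of the path in which the bonds change, the electronic energy at B3LYP-D3(BJ)/def2-SVP in the gas phase stands at 29.8 kcal/mol above the complex of the two partners; C6-C4 is 1.79 Å long (bond order 0.56), C2-C5 is 2.79 Å long (0.09).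

Where along this stretch is the saddle point? The transition state lies at 28% of the stretch of the path in which the bonds change. The blind forecast that the transition state would be central holds: judged by how far the bond changes have come, the transition state is central.

How high is that saddle point? The calculation gives a barrier of 30.0 kcal/mol in electronic energy above the complex of the two partners at B3LYP-D3(BJ)/def2-SVP in the gas phase. Beside it stands a barrier of 34.2 kcal/mol in electronic energy above the complex of the two partners at ωB97M-V/def2-TZVP//B3LYP-D3(BJ)/def2-SVP in the gas phase. The blind forecast of 18.0 kcal/mol for the barrier in electronic energy above the complex of the two partners at B3LYP-D3(BJ)/def2-SVP in the gas phase came out 12.0 kcal/mol too low.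

Which of the two contacts has come further by the time we reach the top? C6-C4 is further along than C2-C5 at the transition state.

Do the two ring bonds change one after the other, and in which sequence? The blind forecast that C2-C5 would change before C6-C4 along the path does not hold: along the path C6-C4 changes before C2-C5. C6-C4 is half changed at 22% of the stretch of the path in which the bonds change, and C2-C5 is half changed at 58% of that stretch. As to the shape of the path, the blind forecast that the path would run in two stages does not hold: along the path the bonds change in one stage.

Now we cross to the far side of the saddle point and look at the same two contacts once more, along with the energy there. 76% into the stretch of the path in which the bonds change, the electronic energy at B3LYP-D3(BJ)/def2-SVP in the gas phase stands at 14.1 kcal/mol above the complex of the two partners; C6-C4 is 1.54 Å long (bond order 0.90), C2-C5 is 1.94 Å long (0.64). The point at 76% of that stretch is not the path's end: its energy stands 38.3 kcal/mol above the minimum at the product end of the path. The step shows a reaction energy of -24.2 kcal/mol in electronic energy between the minima at the two ends of the path at B3LYP-D3(BJ)/def2-SVP in the gas phase.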